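Which groups sit at the reacting atoms? In `CC(=O)[CH:9]=[N+:8]=[N-:4]`, C9 bears one hydrogen and an acetyl group and is double-bonded to N8, which carries the formal positive charge; N4, at the end of the chain, carries the formal negative charge. In `CC[C:6](C)=[S:5]`, C6 bears a methyl group and an ethyl group and is double-bonded to S5.

What does the drawing join to what? The whole step reads `CC(=O)[CH:9]=[N+:8]=[N-:4].CC[C:6](C)=[S:5]>>CC[C@:6]1(C)[N:4]=[N:8][C@@H:9](C(C)=O)[S:5]1`. The step drawn here, read from left to right, is a 1,3-dipolar cycloaddition of a diazo compound to a thiocarbonyl group.

Which bonds change? Two bonds form, C9-S5 and N4-C6. C9-N8 drops to a single bond, and S5-C6 drops to a single bond.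

What is new in the product? It holds a five-membered ring of C9, S5, C6, N4 and N8, and both formal charges are gone. C9 now holds S5 beside its hydrogen and acetyl group, C6 holds N4 beside its methyl and ethyl groups, and both carbons are stereocentres as drawn.

Barriers from the separated molecules, in electronic energy, in the gas phase, on geometries optimised at B3LYP-D3(BJ)/def2-SVP. +4.9 kcal/mol: by so much this step's barrier moves from B3LYP-D3(BJ)/def2-SVP, 5.7 kcal/mol, to ωB97M-V/def2-TZVP, 10.6 kcal/mol. Eight of ten of the 41 steps of its class computed alike show a move between +3.2 kcal/mol and +5.0 kcal/mol, with a median of +4.2 kcal/mol: this step lies inside that span. The rule to carry over to a next step of this class computed alike: barrier at B3LYP-D3(BJ)/def2-SVP plus the class's median gives the barrier at ωB97M-V/def2-TZVP, within 1.0 kcal/mol for eight of ten or more of the steps counted. Left as it stands, this step's 5.7 kcal/mol at B3LYP-D3(BJ)/def2-SVP lies 4.9 kcal/mol from its barrier at ωB97M-V/def2-TZVP; once the median is added the distance is 0.7 kcal/mol (the sum: 9.9 kcal/mol): within the allowance. This step is itself among the 41 steps counted.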